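The bonds to make and break stand in the drawing: `CN=[C:1]=[N:7]Cc1ccccc1.[O:3]=[CH:8][OH:2]>>C/N=[C:1](/[NH:7]Cc1ccccc1)[O:3][CH:8]=[O:2]`. N7-H2 forms. C1-O3 forms. O2-H2 breaks. The step drawn here, read from left to right, is an addition of a carboxylic acid to a carbodiimide over a ring of six, giving the O-acylisourea.

Now the neighbours. Partner A is `CN=[C:1]=[N:7]Cc1ccccc1`, which bears C1 and N7, and partner B is `[O:3]=[CH:8][OH:2]`, which bears O2, O3, C8 and H2. C1 sits between N7 and a second nitrogen, and that nitrogen carries a methyl group. N7 carries a benzyl group. C8 carries a hydrogen of its own, and that hydrogen stays put. In the acid, O3 is the doubly bonded oxygen and O2 carries H2. In the product the roles are swapped: O3-C8 drops to a single bond and C8-O2 rises to a double bond. N7-C1 drops to a single bond as well. H2 has to travel from O2 to N7, and O3 has to reach C1. Does the hydrogen move on its own, or does the oxygen go with it? Which partner gives electrons? What does each partner pay to take its shape? I take these in turn.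

Geometry comes next. The optimised structure has lengths of 1.13 Å for N7-H2 and 2.14 Å for C1-O3 and 1.41 Å for O2-H2 at the transition state. It also has a single imaginary frequency of 387i cm-1. What moves in that mode? O2-H2 makes up 52% of the stretching of the three forming and breaking bonds in the imaginary mode, and C1-O3 makes up 30% of the stretching of the three forming and breaking bonds in the imaginary mode. I need a scale for those lengths. The reactant end supplies an O2-H2 distance of 1.01 Å at the reactant end of the path. The product end supplies an N7-H2 distance of 1.02 Å at the product end of the path and a C1-O3 distance of 1.42 Å.

Distance is one measure. Bond order is my second. The bond orders are of Wiberg's kind, in the IAO basis and the charges are IAO charges, at B3LYP-D3(BJ)/def2-SVP. Which bond has come furthest? O2-H2 has covered 66% of the way to its product bond order at the transition state. N7-H2 has covered 64% of the way to its product bond order. C1-O3 has covered 23% of the way to its product bond order. Around C8 I read O3-C8 with a bond order of 1.50 and C8-O2 with a bond order of 1.46.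

Is this one event or a sequence? The path has a single stage. Along the path O2-H2 and N7-H2 change together, and along the path C1-O3 lags behind O2-H2. Where does the structure lie between the two ends? On average the three forming and breaking bonds stand at 51% of their change in bond order at the transition state, and this is a central transition state.

The electrons now. Partner A has given up 0.27 e of charge at the transition state, and partner B has taken up 0.27 e of charge at the transition state. Which pairing of orbitals lies closer? The gap from the HOMO of partner B to the LUMO of partner A at B3LYP-D3(BJ)/def2-SVP, 7.5 eV, is larger than the gap from the HOMO of partner A to the LUMO of partner B at B3LYP-D3(BJ)/def2-SVP, 6.5 eV.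

I turn to energies. The level is ωB97M-V/def2-TZVP//B3LYP-D3(BJ)/def2-SVP in the gas phase, the energies are given in electronic energy and a barrier is counted from the separated molecules, unless something else is named. What does it cost to bend each partner into shape? The electronic distortion energy of partner B at B3LYP-D3(BJ)/def2-SVP in the gas phase, 47.9 kcal/mol, is larger than that of partner A, 13.5 kcal/mol. Against that cost stands an electronic interaction energy of -62.7 kcal/mol between the two distorted partners at the transition state at B3LYP-D3(BJ)/def2-SVP in the gas phase.

How high is the climb? The calculation gives a barrier that comes to 5.5 kcal/mol in electronic energy above the separated molecules at ωB97M-V/def2-TZVP//B3LYP-D3(BJ)/def2-SVP in the gas phase. Where does the step end? It ends with a -17.4 kcal/mol reaction energy in electronic energy between the separate, relaxed molecules of the two sides at ωB97M-V/def2-TZVP//B3LYP-D3(BJ)/def2-SVP in the gas phase.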